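The question is how high the barrier of the step `c1ccc(-c2cc[n:6][c:2]([N:1]=[N+:4]=[N-:3])c2)nc1>>c1ccc(-c2cc[n:6]3[n:3][n:4][n:1][c:2]3c2)nc1` is, and what that number means once it can be quoted in several ways.

The azide group sits on C2, with N1 bonded to C2, N4 in the middle of the chain and N3 at its end. C2 stands next to the ring nitrogen N6, and a second pyridine ring sits on the carbon across the ring from N6. Joining N3 to N6 closes a ring, so N6-N3 is the bond that forms. The product carries a five-membered ring of four nitrogens and one carbon, fused to the six-membered ring. The step drawn here, read from left to right, is an azide-tetrazole ring closure.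

The forecaster reasoned that bending the near-linear azide chain would be the main source of the barrier. It thought that the azide would give up some delocalization before the new ring had established its own. The second pyridine ring was thought to be a mild acceptor that would raise the barrier a little. The forecaster expected the new sigma bond and the bicyclic ring system to place the product below the azide. It thought that conjugation of the azide with the ring and repulsion among the four contiguous nitrogens would offset part of that gain.

For the height itself, unless something else is named, an energy here is an electronic energy at ωB97M-V/def2-TZVP on geometries from B3LYP-D3(BJ)/def2-SVP in the gas phase, and a barrier is counted from the reactant at its lowest located minimum. The calculation finds a barrier of 19.9 kcal/mol in electronic energy above the reactant at its lowest located minimum at ωB97M-V/def2-TZVP//B3LYP-D3(BJ)/def2-SVP in the gas phase. The blind forecast of 23.0 kcal/mol for the barrier in electronic energy above the reactant at its lowest located minimum at ωB97M-V/def2-TZVP//B3LYP-D3(BJ)/def2-SVP in the gas phase came out 3.1 kcal/mol too high.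

Now the kinds of energy, starting from that bare electronic value. Zero-point energy comes next, with a barrier of 19.4 kcal/mol in electronic energy with zero-point energy above the reactant at its lowest located minimum at ωB97M-V/def2-TZVP//B3LYP-D3(BJ)/def2-SVP in the gas phase. Enthalpy brings a barrier of 18.8 kcal/mol in enthalpy above the reactant at its lowest located minimum at ωB97M-V/def2-TZVP//B3LYP-D3(BJ)/def2-SVP in the gas phase. On the geometry side of the comparison, going from electronic energy to enthalpy at B3LYP-D3(BJ)/def2-SVP in the gas phase lowers the barrier, counted from the reactant at its lowest located minimum, by 1.1 kcal/mol. Harmonic free energy yields a barrier of 20.2 kcal/mol in free energy (harmonic, 1 atm) above the reactant at its lowest located minimum at ωB97M-V/def2-TZVP//B3LYP-D3(BJ)/def2-SVP in the gas phase.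

The treatment of low modes after Grimme places each vibration's entropy between that of a harmonic oscillator and that of a free rotor, closer to the rotor the softer the vibration, and leaves zero-point energy and enthalpy harmonic. With that treatment the saddle point stands at a barrier of 20.0 kcal/mol in free energy (low modes after Grimme, 1 atm) above the reactant at its lowest located minimum at ωB97M-V/def2-TZVP//B3LYP-D3(BJ)/def2-SVP in the gas phase. The other standard state offers a barrier of 20.2 kcal/mol in free energy (harmonic, 1 M) above the reactant at its lowest located minimum at ωB97M-V/def2-TZVP//B3LYP-D3(BJ)/def2-SVP in the gas phase and a barrier of 20.0 kcal/mol in free energy (low modes after Grimme, 1 M) above the reactant at its lowest located minimum at ωB97M-V/def2-TZVP//B3LYP-D3(BJ)/def2-SVP in the gas phase.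

The same geometries can also be taken to other levels of theory. The barrier in electronic energy above the reactant at its lowest located minimum in the gas phase, always with the saddle point and the minima on both sides as optimised at B3LYP-D3(BJ)/def2-SVP, comes to 20.3 kcal/mol at B3LYP-D3(BJ)/def2-SVP, 17.6 kcal/mol at B3LYP-D3(BJ)/6-31G(d), 21.0 kcal/mol at M06-2X/6-31G(d), 20.5 kcal/mol at PBE0-D3(BJ)/def2-SVP and 19.9 kcal/mol at ωB97M-V/def2-TZVP. Taken one by one, set against B3LYP-D3(BJ)/def2-SVP, B3LYP-D3(BJ)/6-31G(d)//B3LYP-D3(BJ)/def2-SVP lowers the barrier, counted from the reactant at its lowest located minimum, by 2.7 kcal/mol, both in electronic energy in the gas phase. Next, set against B3LYP-D3(BJ)/def2-SVP, M06-2X/6-31G(d)//B3LYP-D3(BJ)/def2-SVP moves the barrier, counted from the reactant at its lowest located minimum, by 0.7 kcal/mol, which counts as about the same, both in electronic energy in the gas phase. Finally, set against B3LYP-D3(BJ)/def2-SVP, PBE0-D3(BJ)/def2-SVP//B3LYP-D3(BJ)/def2-SVP moves the barrier, counted from the reactant at its lowest located minimum, by 0.2 kcal/mol, which counts as about the same, both in electronic energy in the gas phase.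

The step leads to the closed ring. The path ends with a reaction energy in electronic energy between the minima at the two ends of the path at B3LYP-D3(BJ)/def2-SVP in the gas phase that comes to 0.4 kcal/mol. The same two minima show a reaction energy in electronic energy between the minima at the two ends of the path at ωB97M-V/def2-TZVP//B3LYP-D3(BJ)/def2-SVP in the gas phase that comes to -5.1 kcal/mol. The two molecules on their own give a reaction energy in electronic energy between the separate, relaxed molecules of the two sides at ωB97M-V/def2-TZVP//B3LYP-D3(BJ)/def2-SVP in the gas phase that comes to -5.1 kcal/mol. The blind forecast of -3.0 kcal/mol for the reaction energy in electronic energy between the separate, relaxed molecules of the two sides at ωB97M-V/def2-TZVP//B3LYP-D3(BJ)/def2-SVP in the gas phase came out 2.1 kcal/mol too high.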